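`Cc1cccc([C:6]#[N+:2][S-:9])c1.Cl[C:7]#[CH:8]`

Two bonds to make, C6-C8 and S9-C7, and none drawn to break: `Cc1cccc([C:6]#[N+:2][S-:9])c1.Cl[C:7]#[CH:8]>>Cc1cccc(-[c:6]2[n:2][s:9][c:7](Cl)[cH:8]2)c1`. The step drawn here, read from left to right, is a 1,3-dipolar cycloaddition of a nitrile sulfide to an alkyne.

In the nitrile sulfide the chain runs C6, N2, S9. C6 is triple-bonded to N2, N2 carries the formal positive charge and S9 the formal negative charge. C6 also bears a benzene ring, and that ring has a methyl group meta to the point of attachment. The alkyne is chloroethyne: C7 and C8 are joined by a triple bond, C7 bears chlorine and C8 bears hydrogen. The two ends of the chain, C6 and S9, are the atoms that take up the alkyne. C6 pairs with the hydrogen-bearing C8, and S9 pairs with the chlorine-bearing C7. The product has a five-membered ring, with the atoms in the sequence C6, N2, S9, C7, C8. C6-N2 and C8-C7 are ring bonds there, each of them drawn triple on the left side of the arrow.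

Every barrier is taken from the separated molecules; the level is B3LYP-D3(BJ)/def2-SVP throughout, and the kind of energy is electronic; a solvent model enters by single points alone, on the geometries optimised in the gas phase. From the gas phase to a conductor-like polarizable continuum model of toluene this step's barrier goes from 8.5 kcal/mol to 9.7 kcal/mol, and the shift is +1.2 kcal/mol. With 413 steps of this class counted, this change of medium moves the barrier by +1.3 kcal/mol in the median; +1.0 kcal/mol to +2.0 kcal/mol covers eight of ten steps; this step belongs to those counted and lies within that span. For a further step that belongs to this class, the barrier in the gas phase plus 1.3 kcal/mol serves as the estimate of the one in the conductor-like model of toluene; that estimate has a margin of 0.7 kcal/mol, the span's greatest distance from the median; the margin speaks of the shift alone and leaves open whether the continuum model is right; the margin of this class is larger than half of its median shift (0.7 kcal/mol against 1.3 kcal/mol): in eight of ten counted steps the barrier shifts the same way, by +1.0 kcal/mol at one end and +2.0 kcal/mol at the other. On the present step 8.5 kcal/mol plus 1.3 kcal/mol comes out at 9.8 kcal/mol, and the calculation in the conductor-like model of toluene has 9.7 kcal/mol; the two lie 0.1 kcal/mol apart, inside the margin; with nothing added the gap would be 1.2 kcal/mol.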